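`C[C:7]1=[CH:5][S:6][C@H:8]1c1ccccn1>>C/[C:7]([CH:5]=[S:6])=[CH:8]\c1ccccn1`

`CC(C)O[C@@H:8]1[C:7](C)=[CH:5][S:6]1>>CC(C)O/[CH:8]=[C:7](\C)[CH:5]=[S:6]`

Each of the two reactions drawn here, read from left to right, is a four-electron ring opening of a 2H-thiete.

Same core in the 2-pyridyl member and the isopropoxy member: each reactant is a four-membered ring of one sulfur and three carbons. Going round the ring, C5 carries a hydrogen and is double-bonded to C7, C7 carries a methyl group and is bonded to C8, C8 is bonded to S6, and S6 closes back onto C5. One bond breaks in both reactions, S6-C8, and that opens the ring. No bond forms between atoms that were apart. S6-C5 rises to a double bond, C7-C8 rises to a double bond, and C5-C7 drops to a single bond. The one change between the members is the group on C8, which stands directly on a reacting atom: C8 loses its bond to S6. Besides that group, C8 holds one hydrogen. The 2-pyridyl member has a pyridine ring joined to C8 through the ring carbon next to the ring nitrogen. The isopropoxy member has an oxygen on C8, and that oxygen carries an isopropyl group. Each product is an open chain with a thioaldehyde end, C5 double-bonded to S6. C5 is attached to C7, which keeps its methyl group and is double-bonded to C8, and C8 keeps its hydrogen and the member's group.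

Both members' barriers are counted from the reactant at its lowest located minimum; each structure is the one optimised in the gas phase, with the solvent model added by a single-point calculation; at 1.0 kcal/mol or less a gap counts as too close to call; the numbers compared are electronic energies at B3LYP-D3(BJ)/def2-SVP.

The barriers in the gas phase are 19.7 kcal/mol for the 2-pyridyl member and 8.8 kcal/mol for the isopropoxy member; between the two lies a gap of 10.9 kcal/mol, the isopropoxy member being the lower.

For the 2-pyridyl member the barrier in a conductor-like polarizable continuum model of toluene is 18.9 kcal/mol, for the isopropoxy member it is 7.6 kcal/mol; the isopropoxy member's is the lower by 11.3 kcal/mol.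

With the change of medium the 2-pyridyl member's barrier moves by -0.8 kcal/mol and the isopropoxy member's by -1.2 kcal/mol; the isopropoxy member's barrier less the 2-pyridyl member's makes a gap of -10.9 kcal/mol before the change and of -11.3 kcal/mol after, a move of 0.4 kcal/mol.

Across 114 counted pairs of 91 reactions in this class, the sizes of the moves have these medians: 0.6 kcal/mol for a barrier, 0.2 kcal/mol for a gap; for eight of ten gaps the move is 0.5 kcal/mol or less; counted over the 72 pairs whose gap is called in the gas phase: the same order in the conductor-like model of toluene in 69, the other order in none, too close to call in 3; this pair is among those counted.

If a further pair of this class is in question, the gap in the gas phase stands for the gap in the conductor-like model of toluene, give or take 0.5 kcal/mol in eight cases of ten; a barrier by itself moves by 0.6 kcal/mol in the median, at least twice as far as a gap (0.2 kcal/mol); the 0.5 kcal/mol comes from the spread of the gaps' moves and says nothing of the error of the continuum model.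

This pair's own move of the gap, 0.4 kcal/mol, lies within the 0.5 kcal/mol that covers eight cases of ten; the pair's order holds: the isopropoxy member has the lower barrier in the gas phase and in the conductor-like model of toluene.

How often such an estimate holds was counted on some computed cases of the class; for further cases it may hold less often.

The gas-phase barriers are better taken from ωB97M-V/def2-TZVP, which on the same geometries gives 27.7 kcal/mol for the 2-pyridyl member and 14.4 kcal/mol for the isopropoxy member.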